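In `C/[C:4]([CH3:8])=[CH:5]/[N-:1][N+:10]#[C:2]C1CC1>>C[C:4](=[CH2:8])/[CH:5]=[N:1]\[N:10]=[CH:2]\C1CC1`, the bond H8-C8 has to break and the bond H8-C2 has to form. Follow the atoms: C8 is a methyl carbon on C4, and C2 is the nitrile carbon, the one that carries the cyclopropyl ring. What else changes in the drawing? C8-C4 rises to a double bond, C4-C5 drops to a single bond, C5-N1 rises to a double bond, and N10-C2 drops from a triple to a double bond.

The step drawn here, read from left to right, is a [1,6] shift of hydrogen from a methyl group, cis to the dipole on the far carbon of the vinyl group, to the nitrile carbon of an N-vinyl nitrile imine, giving an azine. This shift is one of two rival steps of this nitrile imine, and this calculation does not show it to beat the other, ring closure to a 4H-pyrazole.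

Now ask yourself: how high is the barrier for moving H8? Is that one number or several? Which kind of energy do you quote, and which level of theory? Let us fix a setting to start from. The setting, unless another is named: electronic energy, ωB97M-V/def2-TZVP//B3LYP-D3(BJ)/def2-SVP, the gas phase, with a barrier measured from the reactant at its lowest located minimum. For this saddle point, the calculation gives a barrier of 26.8 kcal/mol at ωB97M-V/def2-TZVP//B3LYP-D3(BJ)/def2-SVP in the gas phase, in electronic energy, above the reactant at its lowest located minimum.

What happens when you leave the bare electronic energy behind? Zero-point energy is the vibrational energy that a molecule retains even at absolute zero. With that term included, the saddle point stands at a barrier of 24.1 kcal/mol at ωB97M-V/def2-TZVP//B3LYP-D3(BJ)/def2-SVP in the gas phase, in electronic energy with zero-point energy, above the reactant at its lowest located minimum. Enthalpy comes next, and you arrive at a barrier of 23.3 kcal/mol at ωB97M-V/def2-TZVP//B3LYP-D3(BJ)/def2-SVP in the gas phase, in enthalpy, above the reactant at its lowest located minimum. And free energy? The harmonic treatment brings a barrier of 25.4 kcal/mol at ωB97M-V/def2-TZVP//B3LYP-D3(BJ)/def2-SVP in the gas phase, in free energy (harmonic, 1 atm), above the reactant at its lowest located minimum. Now the low modes: their treatment brings a barrier of 25.1 kcal/mol at ωB97M-V/def2-TZVP//B3LYP-D3(BJ)/def2-SVP in the gas phase, in free energy (low modes after Grimme, 1 atm), above the reactant at its lowest located minimum. What does the standard state do? On the harmonic treatment, you have a barrier of 25.4 kcal/mol at ωB97M-V/def2-TZVP//B3LYP-D3(BJ)/def2-SVP in the gas phase, in free energy (harmonic, 1 M), above the reactant at its lowest located minimum.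

Now hold the geometries still and change the level. How far does the number move? The barrier in electronic energy above the reactant at its lowest located minimum in the gas phase, always with the saddle point and the minima on both sides as optimised at B3LYP-D3(BJ)/def2-SVP, comes to 25.1 kcal/mol at B3LYP-D3(BJ)/def2-SVP, 26.0 kcal/mol at B3LYP-D3(BJ)/def2-TZVP, 26.8 kcal/mol at M06-2X/6-31G(d), 25.6 kcal/mol at ωB97X-D/6-311+G(d,p) and 26.8 kcal/mol at ωB97M-V/def2-TZVP. Take one comparison with the geometry's own level. With B3LYP-D3(BJ)/def2-SVP as the reference, M06-2X/6-31G(d)//B3LYP-D3(BJ)/def2-SVP gives a barrier, counted from the reactant at its lowest located minimum, that is 1.7 kcal/mol higher, in electronic energy in the gas phase.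

Last comes the medium. What does a continuum around the molecule do to the saddle point? For the first solvent, going from the gas phase to the SMD (solvation model based on density) continuum model of acetonitrile at B3LYP-D3(BJ)/def2-SVP, in electronic energy, moves the barrier, counted from the reactant at its lowest located minimum, by 0.3 kcal/mol: the two values count as about the same. The second solvent comes next: going from the gas phase to the SMD (solvation model based on density) continuum model of toluene at B3LYP-D3(BJ)/def2-SVP, in electronic energy, moves the barrier, counted from the reactant at its lowest located minimum, by 0.3 kcal/mol: the two values count as about the same.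

Where does the step lead? The step carries a reaction energy of -28.2 kcal/mol at ωB97M-V/def2-TZVP//B3LYP-D3(BJ)/def2-SVP in the gas phase, in electronic energy, between the minima at the two ends of the path.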